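`O=c1o[cH:9][c:2](C(F)(F)F)[cH:4][cH:6]1.CS[C:1]#[CH:3]>>CS[C:1]1=[CH:3][C@H:6]2C(=O)O[C@@H:9]1[C:2](C(F)(F)F)=[CH:4]2`

`O=c1o[cH:9][c:2](C(F)(F)F)[cH:4][cH:6]1.CC(C)(C)[C:1]#[CH:3]>>CC(C)(C)[C:1]1=[CH:3][C@H:6]2C(=O)O[C@@H:9]1[C:2](C(F)(F)F)=[CH:4]2`

Read from left to right, both reactions drawn here are of one class: each is a Diels-Alder reaction of a 2-pyrone with an alkyne.

The methylthio member and the tert-butyl member share one molecule, the pyrone. Its ring has six members: five carbons and one oxygen. The ring oxygen is bonded to the carbonyl carbon and to C9; C9 is bonded to C2, which bears the trifluoromethyl group; C2 is bonded to C4, C4 to C6, and C6 to the carbonyl carbon. The other molecule in each reaction is a terminal alkyne, with a triple bond between C1 and C3 and a hydrogen on C3. In both reactions two bonds form, C6-C3 and C9-C1, and no bond is drawn as breaking. Within the two molecules, C4-C2 rises to a double bond, C6-C4 and C2-C9 drop to single bonds, and C3-C1 drops to a double bond. The one group that is changed stands on C1, an atom that gains a bond: a methylthio group, joined through sulfur, in the methylthio member, and a tert-butyl group, joined through its central carbon, in the tert-butyl member. Each product is a bicycle with C6 and C9 as bridgehead atoms, joined by three bridges of two atoms each: the carbonyl carbon with the ring oxygen, C4 with C2, and C3 with C1. The changed group stands on C1, at the double bond of the bridge that the alkyne supplies.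

Every barrier below is computed at B3LYP-D3(BJ)/def2-SVP in the gas phase; which barrier is the lower is said only for gaps over 1.0 kcal/mol; each structure is optimised at B3LYP-D3(BJ)/def2-SVP, and the harmonic frequencies are computed on it at the same level; for either member a barrier is the height above the separated molecules; for the free energies every molecule counts as an ideal gas at 1 atm and 298.15 K; the free energy, unlike the electronic energy, counts that two separate molecules give up free motion to reach one saddle point.

In electronic energy, the methylthio member has a barrier of 15.8 kcal/mol and the tert-butyl member one of 17.6 kcal/mol: the two lie 1.8 kcal/mol apart, and the methylthio member has the lower barrier.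

The barriers in free energy are 29.3 kcal/mol for the methylthio member and 31.8 kcal/mol for the tert-butyl member: the methylthio member has the lower barrier, by 2.5 kcal/mol.

The change from electronic energy to free energy moves the methylthio member's barrier by +13.5 kcal/mol and the tert-butyl member's by +14.2 kcal/mol; with its sign, as the tert-butyl member's barrier less the methylthio member's, the gap reads +1.8 kcal/mol and then +2.5 kcal/mol: a move of 0.7 kcal/mol.

Among 533 counted pairs that 315 reactions of the class form, the median size of a barrier's move is 13.3 kcal/mol, that of a gap's move 0.6 kcal/mol; 1.9 kcal/mol or less is the move of eight gaps in ten; 344 of the pairs have a gap that is called in electronic energy: in free energy the order is kept in 265 of these, turned round in 4 and too close to call in 75; this pair is among those counted.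

As for a further pair of this class, take the gap in electronic energy as the estimate of the gap in free energy, usually to within 1.9 kcal/mol; the barriers themselves move at least twice as far: 13.3 kcal/mol in the median against 0.6 kcal/mol; what is counted is what the change of the kind of energy does to a pair's gap, not the error of the harmonic treatment.

This pair's gap moves by 0.7 kcal/mol, within the allowance of 1.9 kcal/mol; the pair's order holds: the methylthio member has the lower barrier in electronic energy and in free energy.

How often such an estimate holds was counted on some computed cases of the class; for further cases it may hold less often.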